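`N#CC[C:2](CC#N)=[S+:8][O-:4].FC(F)(F)C[C:7]#[CH:6]`

The ring to keep in mind is the one the reacting atoms form at the saddle point, five atoms running C2, S8, O4, C6, C7 and back to C2, and it comes from this reaction as drawn: `N#CC[C:2](CC#N)=[S+:8][O-:4].FC(F)(F)C[C:7]#[CH:6]>>N#CC[C:2]1(CC#N)[S:8][O:4][CH:6]=[C:7]1CC(F)(F)F`. As drawn, from left to right, this step is a 1,3-dipolar cycloaddition of a sulfine (a thiocarbonyl oxide) to an alkyne.

The sulfine is `N#CC[C:2](CC#N)=[S+:8][O-:4]`. Its three-atom unit runs C2, S8, O4: C2 is double-bonded to S8, S8 carries the formal plus charge, and O4, singly bonded to S8, carries the formal minus charge. C2 has no hydrogen; its two other bonds go to two identical cyanomethyl arms, each a methylene with a cyano group at its end, so the carbon end of the unit is symmetric as drawn.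

The alkyne is `[CH:6]#[C:7]CC(F)(F)F`. C6 is the terminal carbon and bears a hydrogen. C7 is the internal carbon and bears a methylene that leads to a trifluoromethyl group. C7-C6 is the triple bond.

Two bonds form, both between the molecules: C2-C7 joins the sulfine's carbon to the internal alkyne carbon, and O4-C6 joins the sulfine's oxygen to the terminal alkyne carbon. Within the sulfine, C2-S8 drops to a single bond. Within the alkyne, C7-C6 drops to a double bond. S8-O4 is drawn as a single line on both sides, and its two formal charges are gone on the right.

The product, `N#CC[C:2]1(CC#N)[S:8][O:4][CH:6]=[C:7]1CC(F)(F)F`, is a neutral five-membered ring with sulfur and oxygen side by side. C2 now bears four single bonds, to S8, to C7 and to the two cyanomethyl arms. C6 keeps its hydrogen and now bears O4, and C7 carries the trifluoroethyl side chain.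

B3LYP-D3(BJ)/def2-SVP for energies, geometries and harmonic frequencies alike, ideal gases at 298.15 K and 1 atm each; in this class two molecules meet at the saddle point, and barriers count from the separated molecules. From electronic to Gibbs free energy a barrier adds three changes: zero-point energy, thermal enthalpy, and entropy times minus the temperature. In electronic energy 12.4 kcal/mol, in free energy 26.5 kcal/mol: this reaction's correction comes to +14.1 kcal/mol. Two molecules become one unit at the saddle point, so free motion turns into vibration: the entropy term alone comes to +13.7 kcal/mol. In the 615 reactions counted for this class the median correction is +13.8 kcal/mol, four in five from +12.6 kcal/mol to +15.3 kcal/mol; here it lies inside that range. For a further reaction of the class: its electronic barrier plus 13.8 kcal/mol, margin 1.5 kcal/mol: enough in at least four of five counted reactions. Here: 26.2 kcal/mol by the sum, 26.5 kcal/mol by the calculation: 0.3 kcal/mol apart, inside the margin. The def2-SVP basis is too small for the bonds of oxidised sulfur. On the same geometries the more reliable ωB97M-V/def2-TZVP gives this step an electronic barrier of 23.0 kcal/mol.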